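On seeing `C1C[N+:5]([O-:6])=[CH:1]C1.C/[CH:9]=[CH:2]/C=O>>C[C@@H:9]1[C@H:1]2CCC[N:5]2[O:6][C@H:2]1C=O`, the forecaster thought of the aldehyde on C2 as an aid and of the methyl group on C9 as a cost. The step drawn here, read from left to right, is a 1,3-dipolar cycloaddition of a nitrone to an alkene. Partner A is `[O-:6][N+:5]1=[CH:1]CCC1`, which bears C1, N5 and O6, and partner B is `C/[CH:9]=[CH:2]/C=O`, which bears C2 and C9.

What can be read off the drawing alone? In partner A, C1 is double-bonded to N5 inside a ring of five atoms, and N5 carries O6, the two with formal charges of opposite sign. Partner B holds the double bond C9-C2, with the methyl group on C9 and the aldehyde group on C2. Two bonds form, C1-C9 and O6-C2, and a new ring of five atoms closes. C1-N5 drops to a single bond, and so does C9-C2.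

How high should the climb be? The forecaster reasoned that the ring should be reasonably reactive with C1 unsubstituted. It reasoned that the methyl group should add a cost at C9 and that the aldehyde should lower the climb. Which lengths should the new bonds have? The forecaster expected C1-C9 to form more completely, because C1 should pair with an electrophilic C9. It expected O6-C2 to lag and to be the longer of the two. It pictured both separations well beyond product bond lengths and shortened from those of the separated molecules. The forecaster concluded from a concerted path and that barrier that the transition state would be early.

Now to the calculation. Every energy needs its basis: the level is ωB97M-V/def2-TZVP//B3LYP-D3(BJ)/def2-SVP in the gas phase, the energies are given in electronic energy and a barrier is counted from the separated molecules, unless something else is named. What does it cost to bend the two partners into shape, and what does their contact return? The 15.4 kcal/mol of electronic energy to distort partner A, the 13.2 kcal/mol of electronic energy to distort partner B and the electronic interaction energy of -25.0 kcal/mol between them add up to the barrier of 3.6 kcal/mol in electronic energy above the separated molecules at B3LYP-D3(BJ)/def2-SVP in the gas phase. The height itself comes out as a barrier of 10.6 kcal/mol above the separated molecules, in electronic energy at ωB97M-V/def2-TZVP//B3LYP-D3(BJ)/def2-SVP in the gas phase. The blind forecast of 13.5 kcal/mol for the barrier in electronic energy above the separated molecules at ωB97M-V/def2-TZVP//B3LYP-D3(BJ)/def2-SVP in the gas phase lies 2.9 kcal/mol over the calculated value. For the whole step the calculation has a reaction energy of -28.3 kcal/mol between the separate, relaxed molecules of the two sides, in electronic energy at ωB97M-V/def2-TZVP//B3LYP-D3(BJ)/def2-SVP in the gas phase.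

How long are the new bonds at the transition state? The optimised structure has a C1-C9 distance of 1.97 Å at the transition state. The forecast of 2.20 Å for C1-C9 is 0.23 Å longer than the calculated value. The other new bond has an O6-C2 distance of 2.26 Å. The forecast of 2.32 Å for O6-C2 is 0.06 Å longer than the calculated value and counts as a hit. For comparison, the path ends with a C1-C9 distance of 1.55 Å at the product end of the path and an O6-C2 distance of 1.44 Å.

Which frontier orbital pair lies closer? The gap from the HOMO of partner A to the LUMO of partner B at B3LYP-D3(BJ)/def2-SVP, 4.0 eV, is smaller than the gap from the HOMO of partner B to the LUMO of partner A at B3LYP-D3(BJ)/def2-SVP, 6.5 eV. One definition comes next: by bond order is meant the Wiberg bond order in the IAO basis, by charge the IAO charge, at B3LYP-D3(BJ)/def2-SVP. How much charge has crossed between the partners? Partner A has given up 0.12 e of charge at the transition state, and partner B has taken up 0.12 e of charge at the transition state.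

What do the bonds present in the reactants look like by then? The structure has C1-N5 with a bond order of 1.25 at the transition state, C9-C2 with a bond order of 1.38 and O6-N5 with a bond order of 1.31. The new bonds show C1-C9 with a bond order of 0.51 and O6-C2 with a bond order of 0.26. How far have these two come? C1-C9 has covered 52% of the way to its product bond order, and O6-C2 has covered 27% of the way to its product bond order. The two forming bonds have made 40% of their change in bond order on average. The blind forecast that the transition state would be early holds: this is an early transition state.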